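`C1COC([C@H:7]2[CH:5]=[CH:6][S:3]2)O1`

A: One bond has to break, S3-C7, and no bond forms between atoms that were apart. The step as drawn is `C1COC([C@H:7]2[CH:5]=[CH:6][S:3]2)O1>>C1COC(/[CH:7]=[CH:5]/[CH:6]=[S:3])O1`.

B: Then the ring that opens holds S3, C5, C6 and C7, four atoms. C7 also carries a five-membered ring with two oxygen atoms, and that ring is drawn alike on both sides. C5 and C6 carry one hydrogen each on both sides of the drawing, and C7 keeps its hydrogen too. No hydrogen moves.

A: Right. For what comes, charges are IAO charges and bond orders are Wiberg bond orders in the IAO basis.

B: Now the rest of the drawing.

A: S3-C6 rises to a double bond. C5-C7 rises to a double bond. C6-C5 drops to a single bond. S3 ends up bonded to C6 alone, at the end of an open chain that runs C7, C5, C6, S3.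

B: And the name of the step?

A: As drawn, from left to right, this step is a four-electron ring opening of a 2H-thiete.

B: C7 is a stereocentre in the reactant, and the chain in the product has a trans double bond between C7 and C5. Follow the path from the reactant end.

A: Here the level is B3LYP-D3(BJ)/def2-SVP in the gas phase, energies are told in electronic energy and a barrier is measured from the minimum at the reactant end of the path, save where something else is named. Along the path the bonds change in one stage. Look at S3-C7 on the climb: the point at 23% of the stretch of the path in which the bonds change has an electronic energy at B3LYP-D3(BJ)/def2-SVP in the gas phase of 16.6 kcal/mol above the minimum at the reactant end of the path, with 2.23 Å for S3-C7 (bond order 0.86).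

B: Where does the transition state lie?

A: The transition state comes at 56% of the stretch of the path in which the bonds change.

B: How high is it?

A: The climb comes out as a barrier of 22.8 kcal/mol at B3LYP-D3(BJ)/def2-SVP in the gas phase, in electronic energy, above the minimum at the reactant end of the path. Beside it stands a barrier of 28.7 kcal/mol at ωB97M-V/def2-TZVP//B3LYP-D3(BJ)/def2-SVP in the gas phase, in electronic energy, above the minimum at the reactant end of the path.

B: How far has the bond change come at that saddle point?

A: Judged by how far the bond change has come at the transition state, 47% (under 40% early, over 60% late), the transition state is central; the per cent of the stretch says where it lies on the way, which is another measure.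

B: And where is S3-C7 half changed?

A: S3-C7 is half changed at 58% of the stretch of the path in which the bonds change.

B: Take S3 and C7 once more, past the saddle point.

A: These are the atoms to watch there: the point at 94% of the stretch of the path in which the bonds change has an electronic energy at B3LYP-D3(BJ)/def2-SVP in the gas phase of 15.2 kcal/mol above the minimum at the reactant end of the path, with 2.72 Å for S3-C7 (bond order 0.21).

B: How much energy is still to come?

A: From the point at 94% of that stretch the energy has 21.5 kcal/mol yet to fall to the minimum at the product end of the path. The step has a -6.3 kcal/mol reaction energy at B3LYP-D3(BJ)/def2-SVP in the gas phase, in electronic energy, between the minima at the two ends of the path.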